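The methyl member: `Cl[C:4]#[N+:8][O-:6].C[CH:1]=[S:5]>>C[C@@H:1]1[O:6][N:8]=[C:4](Cl)[S:5]1`. The hydrogen member: `Cl[C:4]#[N+:8][O-:6].[CH2:1]=[S:5]>>Cl[C:4]1=[N:8][O:6][CH2:1][S:5]1`.

One class holds both reactions shown: taken from left to right as drawn, either one is a 1,3-dipolar cycloaddition of a nitrile oxide to a thiocarbonyl group.

Both reactions have the same nitrile oxide on the left-hand side, `[O-:6][N+:8]#[C:4]Cl`: C4 carries the chlorine and is triple-bonded to N8, and N8 carries O6, with a formal plus charge on N8 and a formal minus charge on O6. Beside it stands a thiocarbonyl compound with a double bond between C1 and S5: `C[CH:1]=[S:5]` in the methyl member, `[CH2:1]=[S:5]` in the hydrogen member. On the right-hand side stands one neutral ring of five atoms, `C[C@@H:1]1[O:6][N:8]=[C:4](Cl)[S:5]1` in the methyl member and `Cl[C:4]1=[N:8][O:6][CH2:1][S:5]1` in the hydrogen member. The new bonds are C4-S5 and O6-C1. S5-C1 drops to a single bond, and C4-N8 drops to a double bond. The one group changed is on C1: a methyl group in the methyl member, a hydrogen atom in the hydrogen member. On both sides of the reaction, that group stands directly on C1, an atom whose bonds change.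

At neither level is a structure relaxed again: reactants and products stand as optimised at B3LYP-D3(BJ)/def2-SVP; either member's reaction energy is a difference between the separate, relaxed molecules of the two sides: right-hand side less left-hand side; neither the kind of energy nor the medium changes: each number is an electronic reaction energy in the gas phase; a difference of 1.0 kcal/mol or less is too close to call; above that, the lower reaction energy is the more negative or less positive one.

The methyl member has a reaction energy of -49.8 kcal/mol at B3LYP-D3(BJ)/def2-SVP, the hydrogen member one of -50.8 kcal/mol: a difference of 1.0 kcal/mol, too close to call.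

At ωB97M-V/def2-TZVP the reaction energy of the methyl member is -57.8 kcal/mol and that of the hydrogen member -59.0 kcal/mol, so that the hydrogen member lies 1.2 kcal/mol lower.

On paper, the hydrogen member's reaction forwards and the methyl member's backwards add up to an exchange, whose energy is the hydrogen member's reaction energy less the methyl member's.

Putting ωB97M-V/def2-TZVP in place of B3LYP-D3(BJ)/def2-SVP shifts the methyl member's reaction energy by -8.0 kcal/mol and the hydrogen member's by -8.2 kcal/mol; that takes the difference from -1.0 kcal/mol to -1.2 kcal/mol: a change of 0.2 kcal/mol.

In this class, where 83 pairs of 59 reactions are counted, a pair's difference changes by a median of 0.8 kcal/mol, against 7.5 kcal/mol for a reaction energy alone, both as sizes; in eight pairs out of ten the change is 1.4 kcal/mol or less; for the 55 pairs that can be ranked at B3LYP-D3(BJ)/def2-SVP, the ranking at ωB97M-V/def2-TZVP is the same in 50, reversed in none and too close to call in 5; this pair is one of the pairs counted for the class.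

On a further pair from this class, estimate the difference at ωB97M-V/def2-TZVP by the one at B3LYP-D3(BJ)/def2-SVP; eight times out of ten the two lie within 1.4 kcal/mol; the lower member stays the lower in 50 of 55 pairs that can be ranked; a difference changes by 0.8 kcal/mol in the median, a reaction energy on its own shifts by 7.5 kcal/mol: at least twice as much; the accuracy of either level is not what these counts test.

In this pair the difference changes by 0.2 kcal/mol, within the rule's 1.4 kcal/mol; at B3LYP-D3(BJ)/def2-SVP no lower member can be named, while at ωB97M-V/def2-TZVP the hydrogen member lies lower.

How often such an estimate holds was counted on some computed cases of the class; for further cases it may hold less often.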